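`C[C@H:8]1[C:2](=O)[CH:6]=[C:1]1Cl>>C/[CH:8]=[C:1](\Cl)[CH:6]=[C:2]=O`

`C[C@H:8]1[C:2](=O)[CH:6]=[C:1]1c1cccc(C(F)(F)F)c1>>C/[CH:8]=[C:1](\c1cccc(C(F)(F)F)c1)[CH:6]=[C:2]=O`

The two reactions drawn here belong to one class: read from left to right, each is an electrocyclic ring opening of a cyclobutenone to a vinylketene.

Common to both reactions is the reacting skeleton. Each reactant is a four-membered carbocycle that holds a ketone, one ring double bond and a methyl group on its saturated ring carbon. The labels run around the ring as C8, C2, C6, C1: C2 is the carbonyl carbon, C6 bears one hydrogen, C8 bears the methyl group and one hydrogen and is a stereocentre, and the ring double bond joins C6 to C1. In each reaction C2-C8 breaks, no bond forms, and the ring opens at that point. C2-C6 rises to a double bond, C1-C8 rises to a double bond, and C6-C1 drops to a single bond. Each product is an open chain: C8, still bearing its methyl group, is double-bonded to C1, C1 is singly bonded to C6, and C6 and C2 belong to the ketene unit, which ends in the oxygen on C2.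

The one group that is changed sits on C1. In the chloro member it is a chlorine atom bonded directly to C1. In the 3-(trifluoromethyl)phenyl member it is a phenyl ring bonded to C1 through one ring carbon, with the trifluoromethyl group meta to that link. C1 is neither end of the breaking bond: it is bonded to C8, one end of C2-C8, and it is an end of C1-C8 and of C6-C1. In both products the group stays on C1.

Either member's barrier starts from the reactant at its lowest located minimum; each structure is the one optimised in the gas phase, with the solvent model added by a single-point calculation; two barriers that lie 1.0 kcal/mol or less apart count as too close to call; all barriers here are electronic energies from one level, B3LYP-D3(BJ)/def2-SVP. In the gas phase the barrier is 22.8 kcal/mol for the chloro member and 25.0 kcal/mol for the 3-(trifluoromethyl)phenyl member: the two lie 2.2 kcal/mol apart, and the chloro member has the lower barrier. In a conductor-like polarizable continuum model of acetonitrile one finds a barrier of 24.3 kcal/mol for the chloro member and of 27.1 kcal/mol for the 3-(trifluoromethyl)phenyl member; the gap is 2.8 kcal/mol, and the lower barrier is the chloro member's. From the gas phase to the conductor-like model of acetonitrile the chloro member's barrier moves by +1.5 kcal/mol and the 3-(trifluoromethyl)phenyl member's by +2.1 kcal/mol; with its sign, as the 3-(trifluoromethyl)phenyl member's barrier less the chloro member's, the gap reads +2.2 kcal/mol and then +2.8 kcal/mol: a move of 0.6 kcal/mol. Across 350 counted pairs of 307 reactions in this class, by size, the median move is 1.4 kcal/mol for a barrier and 0.4 kcal/mol for a gap, and eight gaps of ten move by 0.7 kcal/mol or less; of the 237 pairs whose gap is called in the gas phase, the order in the conductor-like model of acetonitrile is the same in 213, the reverse in none and too close to call in 24; this pair is one of those counted. When a further pair of the class is taken up, the gap in the conductor-like model of acetonitrile is usually found within 0.7 kcal/mol of the gap in the gas phase; a barrier by itself moves by 1.4 kcal/mol in the median, at least twice as far as a gap (0.4 kcal/mol); these numbers are on the change of medium alone, not on how true the continuum model is. This pair's gap moves by 0.6 kcal/mol, within the allowance of 0.7 kcal/mol; and the order stands: the lower barrier is the chloro member's in the gas phase and in the conductor-like model of acetonitrile.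

How often such an estimate holds was counted on some computed cases of the class; for further cases it may hold less often.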